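Take the chain end by end, and you find a trifluoromethyl group on each terminal carbon, with one hydrogen beside it: `FC(F)(F)/[CH:7]=[CH:5]/[CH+]/[CH:4]=[CH:8]/C(F)(F)F>>FC(F)(F)[C@@H:7]1[CH+:5]C=[CH:4][C@H:8]1C(F)(F)F`. The step drawn here, read from left to right, is a 4 pi electrocyclic ring closure of a pentadienyl cation. What is the reactant, then? It is an open chain of five carbons with a formal positive charge, and both of its ends are alike. Walk along it from the left. C7 bears its trifluoromethyl group and a hydrogen, and a double bond joins it to C5. C5 bears one hydrogen and is singly bonded to the central carbon. That central carbon has no label; it bears one hydrogen and the formal positive charge. On its far side stands C4, also with one hydrogen, and a double bond joins C4 to C8, which bears the second trifluoromethyl group and a hydrogen. Read from either end, the chain shows the same atoms in the same order: C7 answers to C8, and C5 answers to C4.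

Which atoms meet? The two chain ends, C7 and C8, each with its trifluoromethyl group. C7-C8 is the one new bond, and it closes a ring. What becomes of the two double bonds? C7-C5 drops to a single bond, and C4-C8 drops to a single bond. The product is a five-membered carbon ring in which C7 and C8, now directly bonded, are stereocentres, each bearing a hydrogen and a trifluoromethyl group. As drawn, C5 bears the formal positive charge, and a double bond joins the central carbon to C4. Both barriers are electronic energies in the gas phase, counted from the reactant at its lowest located minimum, on geometries from B3LYP-D3(BJ)/def2-SVP. 12.2 kcal/mol at B3LYP-D3(BJ)/def2-SVP, 10.2 kcal/mol at ωB97M-V/def2-TZVP: this step's barrier moves by -2.0 kcal/mol between the two. Its class, 87 steps computed alike, has a median of -2.1 kcal/mol for that change, with eight of ten from -4.3 kcal/mol to -0.3 kcal/mol: this step lies inside that span. For a next step of this class computed alike: add the class's median to the barrier at B3LYP-D3(BJ)/def2-SVP and allow for 2.2 kcal/mol: in eight of ten or more of these steps the sum lay that near the barrier at ωB97M-V/def2-TZVP. For this step the sum is 10.1 kcal/mol and the barrier at ωB97M-V/def2-TZVP 10.2 kcal/mol: 0.1 kcal/mol apart, within the allowance; taken as it is, the barrier at B3LYP-D3(BJ)/def2-SVP misses that at ωB97M-V/def2-TZVP by 2.0 kcal/mol; this step is itself among the 87 steps counted.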